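A forecaster working blind saw the two structures, the bonds that change, the level, the medium and the question asked; no energy, length or bond order of the calculation reached it. The reaction in front of it was `CC(C)(C)[CH2:6]/[C:11](Cl)=[CH:10]\[CH:5]=[CH:1]/[CH:3]=[CH2:4]>>CC(C)(C)/[CH:6]=[C:11](Cl)/[CH:10]=[CH:5]\[CH:1]=[CH:3]/[CH3:4]`.

The step drawn here, read from left to right, is a [1,7]-sigmatropic hydrogen shift.

Read from the left, the chain begins at C6, a saturated carbon that carries the tert-butyl group, C11, the migrating hydrogen H6 and one further hydrogen. C11 bears the chlorine and is double-bonded to C10. C10 is joined by a single bond to C5, C5 is double-bonded to C1, C1 is joined by a single bond to C3, and C3 is double-bonded to the methylene end C4. Three double bonds alternate with single bonds between C11 and C4, and H6 travels between the two ends of a chain of seven carbons. On the right of the arrow, the former H6 sits on C4, now the carbon of a methyl group, and C6 carries the tert-butyl group, C11 and one hydrogen. The chlorine stays on C11 and the tert-butyl group stays on C6 on both sides of the arrow. H6-C6 breaks and H6-C4 forms. C6-C11 rises to a double bond, C10-C5 rises to a double bond and C1-C3 rises to a double bond. C11-C10 drops to a single bond, C5-C1 drops to a single bond and C3-C4 drops to a single bond.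

The forecaster pictured the hydrogen passing from one end of the conjugated chain to the other through a helically twisted, cyclic arrangement. It reasoned that the two ends of a chain of this length could approach each other comfortably. It reasoned that soft, long carbon-hydrogen bonds would make the migration easier than in shorter chains, but the premise is mistaken: these bonds are not appreciably softer or longer than those in shorter chains. It guessed a figure for the barrier from these considerations. The hydrogen was expected to be shared almost equally at the transition state. The forecaster guessed a length for each bond to H6, with H6-C4 a little longer than H6-C6. The forecaster judged that the transition state would be essentially central.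

The geometry comes next, beginning with the bond that breaks. The optimised reactant has an H6-C6 distance of 1.10 Å at the reactant end of the path, and the saddle point has an H6-C6 distance of 1.35 Å at the transition state. The forecast of 1.40 Å for H6-C6 was 0.05 Å too long, which counts as a hit.

On the receiving side, the optimised product has an H6-C4 distance of 1.10 Å at the product end of the path, and the saddle point has an H6-C4 distance of 1.38 Å at the transition state. The forecast of 1.45 Å for H6-C4 was 0.07 Å too long, which counts as a hit. H6-C4 at the transition state, 1.38 Å, and H6-C6, 1.35 Å, are about the same.

The next question is how far each bond has come. Here by bond order is meant the Wiberg bond order in the IAO basis, by charge the IAO charge, at B3LYP-D3(BJ)/def2-SVP. The saddle point has H6-C4 with a bond order of 0.44 at the transition state and H6-C6 with a bond order of 0.46. Along the carbon chain it shows C6-C11 with a bond order of 1.32, C10-C5 with a bond order of 1.42 and C1-C3 with a bond order of 1.45. The other three chain bonds appear as C11-C10 with a bond order of 1.42, C5-C1 with a bond order of 1.41 and C3-C4 with a bond order of 1.37. In terms of progress, H6-C4 has made 47% of its change in bond order, and H6-C6 has made 51% of its change in bond order. The two forming and breaking bonds have made 49% of their change in bond order on average. The blind forecast that the transition state would be central holds: this is a central transition state. At the transition state, H6-C6 and H6-C4 are about equally far along.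

What of the charges around the moving hydrogen? The calculation has H6 with a charge of 0.13 e at the reactant end of the path, and then H6 with a charge of 0.15 e at the transition state. The carbon that gives it up appears as C6 with a charge of -0.25 e at the reactant end of the path, and then as C6 with a charge of -0.19 e at the transition state. The carbon that receives it appears as C4 with a charge of -0.28 e at the reactant end of the path, and then as C4 with a charge of -0.33 e at the transition state.

The remaining question is the energy. What follows is electronic energy at ωB97M-V/def2-TZVP on geometries from B3LYP-D3(BJ)/def2-SVP in the gas phase wherever nothing else is named, with each barrier counted from the reactant at its lowest located minimum. The path runs in one stage. The two sides of the step are separated by a reaction energy in electronic energy between the separate, relaxed molecules of the two sides at ωB97M-V/def2-TZVP//B3LYP-D3(BJ)/def2-SVP in the gas phase that comes to 3.5 kcal/mol.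

The continuum media come next. Going from the gas phase to the SMD (solvation model based on density) continuum model of toluene at B3LYP-D3(BJ)/def2-SVP, in electronic energy, moves the barrier, counted from the reactant at its lowest located minimum, by 0.3 kcal/mol, which counts as about the same. Going from the gas phase to the SMD (solvation model based on density) continuum model of acetonitrile at B3LYP-D3(BJ)/def2-SVP, in electronic energy, moves the barrier, counted from the reactant at its lowest located minimum, by 0.8 kcal/mol, which counts as about the same.

How high is the barrier itself? Keeping the structures of the saddle point and of the minima on both sides as B3LYP-D3(BJ)/def2-SVP gave them, the barrier in electronic energy above the reactant at its lowest located minimum in the gas phase is 23.7 kcal/mol at B3LYP-D3(BJ)/def2-SVP, 26.3 kcal/mol at B3LYP-D3(BJ)/def2-TZVP, 28.1 kcal/mol at M06-2X/6-31G(d), 27.8 kcal/mol at ωB97X-D/6-311+G(d,p) and 30.2 kcal/mol at ωB97M-V/def2-TZVP. The blind forecast of 22.0 kcal/mol for the barrier in electronic energy above the reactant at its lowest located minimum at ωB97M-V/def2-TZVP//B3LYP-D3(BJ)/def2-SVP in the gas phase was 8.2 kcal/mol too low.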